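Trust nothing yet; begin at the reactant end of the path, with the drawing alone: `CC(C)(C)[NH2+:8][BH3-:1].C[CH:9]=[O:5]>>CC(C)(C)[NH:8][BH2:1].C[CH2:9][OH:5]`. As drawn, from left to right, this step is a transfer of two hydrogens from an amine borane to a carbonyl group. Read the left side atom by atom. N8 carries a formal plus charge, the tert-butyl group, H8 and one further hydrogen. B1 carries a formal minus charge, H1 and two further hydrogens, and is bonded to N8. In the other molecule, C9 carries a methyl group and one hydrogen and is double-bonded to O5.

Now the right side. H8 has gone from nitrogen to oxygen, and H1 from boron to carbon. So H8-O5 and H1-C9 form, H8-N8 and B1-H1 break, and C9-O5 drops to a single bond. N8 keeps one hydrogen, B1 keeps two, and neither atom bears a formal charge any more. The tert-butyl group and the methyl group on C9 stand unchanged on both sides. The drawing names the atoms and says nothing on energy.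

What follows is electronic energy at B3LYP-D3(BJ)/def2-SVP in the gas phase wherever nothing else is named, with each barrier counted from the complex of the two partners. The bond orders are of Wiberg's kind, in the IAO basis.

Where do H8 and H1 stand at the reactant end of the stretch? In the calculation, 1% into the stretch of the path in which the bonds change, the electronic energy at B3LYP-D3(BJ)/def2-SVP in the gas phase stands at 4.4 kcal/mol above the complex of the two partners; H8-O5 is 1.71 Å long (bond order 0.09), H1-C9 is 2.03 Å long (0.07), H8-N8 is 1.04 Å long (0.80), B1-H1 is 1.23 Å long (0.89).

Where, then, does the transition state lie? The transition state lies at 41% of the stretch of the path in which the bonds change, and judged by how far the bond changes have come, the transition state is early. How high is it? The calculation finds a barrier in electronic energy above the complex of the two partners at B3LYP-D3(BJ)/def2-SVP in the gas phase that comes to 11.1 kcal/mol. Beside it stands a barrier in electronic energy above the complex of the two partners at ωB97M-V/def2-TZVP//B3LYP-D3(BJ)/def2-SVP in the gas phase that comes to 14.5 kcal/mol.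

Is the boron side really further along than the nitrogen side? B1-H1 is further along than H8-N8 at the transition state. And the new bond at C9 against the new bond at O5? At the transition state, H1-C9 is further along than H8-O5. What of the two bonds on H1? B1-H1 and H1-C9 are about equally far along at the transition state. And the two bonds on H8? H8-O5 and H8-N8 are about equally far along at the transition state.

Where exactly is B1-H1 half changed, and where H8-N8? B1-H1 is half changed at 42% of the stretch of the path in which the bonds change, and H8-N8 is half changed at 48% of that stretch. How many stages does the path need for all of this? The path runs in one stage.

What remains of H8-N8 and B1-H1 beyond the transition state, and how strong are H8-O5 and H1-C9 by then? The calculation has it that 77% into the stretch of the path in which the bonds change, the electronic energy at B3LYP-D3(BJ)/def2-SVP in the gas phase stands at 5.4 kcal/mol below the complex of the two partners; H8-O5 is 0.98 Å long (bond order 0.76), H1-C9 is 1.12 Å long (0.84), H8-N8 is 1.72 Å long (0.11), B1-H1 is 1.79 Å long (0.10). At 77% of that stretch the path is not yet at its end: the energy there lies 8.7 kcal/mol above the minimum at the product end of the path. For the whole step the calculation gives a reaction energy of -14.1 kcal/mol in electronic energy between the minima at the two ends of the path at B3LYP-D3(BJ)/def2-SVP in the gas phase.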